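`COc1ccccc1[C:9]1([C:4](=O)[N:6]=[N+:7]=[N-:1])CC1`

I have to form C9-N6 and break C9-C4 and N6-N7 in this step: `COc1ccccc1[C:9]1([C:4](=O)[N:6]=[N+:7]=[N-:1])CC1>>COc1ccccc1[C:9]1([N:6]=[C:4]=O)CC1.[N:7]#[N:1]`. The step drawn here, read from left to right, is a Curtius rearrangement.

Now I read the left side atom by atom. The reactant holds a three-membered ring and a benzene ring with a methoxy group. C9 belongs to the small ring. C9 also carries the benzene ring. C4 is the carbonyl carbon bonded to C9. N6 is bonded to C4, and N7 and N1 continue the azide chain.

Now the right side. C9 is bonded to N6, and N6 is bonded to C4, so N6 now stands between C9 and C4. The carbonyl oxygen stays on C4. C4-N6 rises to a double bond. N7-N1 rises to a triple bond, and those two atoms leave as a separate molecule of dinitrogen. So C9 swaps a carbon partner for a nitrogen partner. That much I can take from the drawing.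

The rest needs numbers, and I fix what they mean right away. Unless something else is named, an energy here is an electronic energy at B3LYP-D3(BJ)/def2-SVP in the gas phase, and a barrier is counted from the minimum at the reactant end of the path. The bond orders are of Wiberg's kind, in the IAO basis and the charges are IAO charges.

Where does the transition state lie? The transition state lies at 22% of the stretch of the path in which the bonds change. Judged by how far the bond changes have come, the transition state is early. How high is it? The calculation gives a barrier of 38.7 kcal/mol in electronic energy above the minimum at the reactant end of the path at B3LYP-D3(BJ)/def2-SVP in the gas phase. Beside it stands a barrier of 31.3 kcal/mol in electronic energy above the minimum at the reactant end of the path at ωB97M-V/def2-TZVP//B3LYP-D3(BJ)/def2-SVP in the gas phase. How does N6-N7 stand against the two bonds at C9 at the transition state? At the transition state, C9-N6 is less advanced than N6-N7, and at the transition state, N6-N7 is further along than C9-C4.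

I take that and go on. I look at the three drawn bonds at a point on the way. My eye stays on N6-N7, then moves to C9-C4 and C9-N6. In the calculation, at 25% of the stretch of the path in which the bonds change the electronic energy at B3LYP-D3(BJ)/def2-SVP in the gas phase is 38.4 kcal/mol above the minimum at the reactant end of the path, with C9-N6 at 2.15 Å (bond order 0.18), C9-C4 at 1.60 Å (0.73), N6-N7 at 1.81 Å (0.43). Do the three bonds change together or one after the other? Along the path C9-N6 lags behind N6-N7, and along the path C9-C4 lags behind N6-N7. The path runs in one stage.

I move on along the path, to C9-N6 and C9-C4 once more. The path then shows that at 98% of the stretch of the path in which the bonds change the electronic energy at B3LYP-D3(BJ)/def2-SVP in the gas phase is 26.5 kcal/mol below the minimum at the reactant end of the path, with C9-N6 at 1.49 Å (bond order 0.87), C9-C4 at 2.12 Å (0.06), N6-N7 at 2.76 Å (0.01). At 98% of that stretch the path is not yet at its end: the energy there lies 19.4 kcal/mol above the minimum at the product end of the path. The step has a reaction energy of -45.9 kcal/mol in electronic energy between the minima at the two ends of the path at B3LYP-D3(BJ)/def2-SVP in the gas phase. On the same geometries the more reliable ωB97M-V/def2-TZVP gives this step a reaction energy of -53.6 kcal/mol.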